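Question: for the shift of an aminomethyl carbon in `N=[C:9]=[C:5](N)[CH:6](N)[CH2:3]N>>[H]/N=[C:9](\[C:5](N)=[CH:6]/N)[CH2:3]N`, how high is the barrier, how long are the two changing bonds at the saddle point, and where does the saddle point stand between the two sides?

The forecaster could see the two drawn structures, the list of bonds that change, the level of theory and the medium. It could see no energy, no length and no bond order. The structures themselves say this. The reactant is `N=[C:9]=[C:5](N)[CH:6](N)[CH2:3]N`, and in it C9 is doubly bonded both to a nitrogen and to C5. C5 carries an amino group and is singly bonded to C6. C6 carries another amino group and holds the aminomethyl carbon C3. In the product `[H]/N=[C:9](\[C:5](N)=[CH:6]/N)[CH2:3]N` C3 is bonded to C9. Between the two drawings C3-C6 breaks and C3-C9 forms. C5-C9 drops to a single bond and C5-C6 rises to a double bond. The reacting atoms C3, C6, C5 and C9 make up a ring of four atoms at the transition state.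

The forecaster reasoned that a shift of a carbon group of this kind would normally be costly. It expected three features to ease the step. The amino group on C6 should stabilise whatever character develops at C6 when C3 departs. The amino group on C5 was thought to push electron density into the three-carbon framework. The forecaster judged that C9 would be eager to take on a further sigma bond, so that bonding to C3 should develop readily. The forecaster concluded that the barrier would come out below that of an unactivated alkyl shift.

On the geometry, the forecaster pictured C3 bridging two centres that would be electronically alike at the transition state. It expected both partial bonds to be long and of like length. The breaking bond should be the slightly shorter of the two, because the forecaster thought that a release of energy would pull the structure toward the reactant side. The forecaster judged that the transition state would be central, since it assumed that the pi reorganisation would be about evenly divided there.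

Now the calculation, with the geometry ahead of the energies. At the saddle point the calculation gives lengths of 2.44 Å for C3-C6 and 2.28 Å for C3-C9 at the transition state. The guess that the breaking bond would be the shorter of the two does not hold. For what comes next, the bond orders are of Wiberg's kind, in the IAO basis and the charges are IAO charges, at B3LYP-D3(BJ)/def2-SVP on the data set's geometries. The calculation gives C3-C6 with a bond order of 0.29 at the transition state and C3-C9 with a bond order of 0.36. The two bonds of the three-carbon framework appear as C5-C9 with a bond order of 1.47 and C5-C6 with a bond order of 1.18. By these bond orders the pi bonding is less evenly divided than the forecaster assumed, with more of it still in C5-C9. On how far each of the two sigma bonds has come: C3-C6 stands at 71% of its change in bond order, and C3-C9 stands at 37% of its change in bond order. On average the two forming and breaking bonds stand at 54% of their change in bond order. The migrating carbon carries a charge of -0.25 e on C3.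

For the energies a convention is needed: energies are given in electronic energy at B3LYP-D3/TZVP in the gas phase, unless something else is named, and a barrier is counted from the reactant as the data set optimised it on its own. The RGD1 data set reports no path followed from this saddle point at a DFT level; it assigned the saddle point to this reaction with a trained classifier; the energies, at B3LYP-D3/TZVP, are the set's own, and the bond orders and charges are ours, at B3LYP-D3(BJ)/def2-SVP on the set's geometries. The data set lists this step in the opposite direction: the side told here as the reactant is the one that it lists as the product, and the barrier told here is counted from the data set's own energies of the saddle point and of that side. The calculation gives a barrier of 62.4 kcal/mol in electronic energy at B3LYP-D3/TZVP in the gas phase (above the reactant as the data set optimised it on its own). Between the two sides it gives a -22.7 kcal/mol reaction energy in electronic energy at B3LYP-D3/TZVP in the gas phase (between the molecules of the two sides, each as the data set optimised it on its own). For the way back it gives an 85.1 kcal/mol reverse barrier in electronic energy at B3LYP-D3/TZVP in the gas phase (above the product as the data set optimised it on its own).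

The verdicts, item by item. On the barrier: the blind forecast of 38.0 kcal/mol for the barrier in electronic energy at B3LYP-D3/TZVP in the gas phase (above the reactant as the data set optimised it on its own) lies 24.4 kcal/mol under the calculated value. On the breaking bond: the blind forecast of 2.05 Å for C3-C6 at the transition state is 0.39 Å shorter than the calculated value. On the forming bond: the forecast of 2.15 Å for C3-C9 is 0.13 Å shorter than the calculated value and counts as a hit. On the position of the saddle point: the blind forecast that the transition state would be central holds: the transition state is central.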